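`F[C:8]1=[CH:7]CCC1.CC(C)[C:4](=[O:9])[O:1][OH:5]>>F[C@@:8]12CCC[C@@H:7]1[O:5]2.CC(C)[C:4]([OH:9])=[O:1]`

`O=[N+]([O-])[C:8]1=[CH:7]CCC1.CC(C)[C:4](=[O:9])[O:1][OH:5]>>O=[N+]([O-])[C@:8]12CCC[C@H:7]1[O:5]2.CC(C)[C:4]([OH:9])=[O:1]`

Taken from left to right as drawn, the one reaction is an epoxidation of an alkene by a peracid (the Prilezhaev reaction) and so is the other.

Same in the fluoro member and the nitro member: the peracid on the left-hand side, with an isopropyl group on C4, O9 as its carbonyl oxygen, and the chain O1, O5, H5. Same too is the carboxylic acid on the right-hand side. Beside the peracid stands a five-membered carbon ring with one double bond in it. That double bond joins C8 and C7, and C7 bears a hydrogen. On the right-hand side the carbon ring has a three-membered ring fused to it, with one oxygen atom in that ring. Its atoms are C8, C7 and O5.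

Note to self, the bond changes, the same for both members. New on the right-hand side: C8-O5, C7-O5 and H5-O9. Gone: O5-H5 and O5-O1. C8-C7 drops to a single bond, O1-C4 rises to a double bond, and C4-O9 drops to a single bond.

The one change from member to member is the group on C8: a fluorine atom in the fluoro member, a nitro group, bonded through its nitrogen, in the nitro member. It sits on C8 on both sides of each reaction. That puts it directly on an atom whose bonds change, right next to C7, and on the right-hand side next to O5 as well.

A reaction energy is, for both members, the difference between the separate, relaxed molecules of the two sides, left-hand side subtracted from right-hand side; the structures of reactants and products were optimised once, at B3LYP-D3(BJ)/def2-SVP, and both levels use them; what is compared throughout is the electronic reaction energy in the gas phase; reaction energies are ranked with their signs, the more negative being the lower, and not ranked at 1.0 kcal/mol or less apart.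

At M06-2X/def2-TZVP the fluoro member shows a reaction energy of -59.2 kcal/mol, the nitro member one of -54.4 kcal/mol; the fluoro member's reaction energy is the lower of the two, by 4.8 kcal/mol.

At ωB97M-V/def2-TZVP the reaction energy of the fluoro member is -56.5 kcal/mol and that of the nitro member -51.5 kcal/mol, so that the fluoro member lies 5.0 kcal/mol lower.

The difference, the nitro member's reaction energy less the fluoro member's, is itself a reaction energy: that of a formal exchange, the nitro member's reaction run forwards and the fluoro member's run backwards.

The fluoro member's reaction energy shifts by +2.7 kcal/mol between M06-2X/def2-TZVP and ωB97M-V/def2-TZVP; the nitro member's shifts by +2.9 kcal/mol; the difference was +4.8 kcal/mol and becomes +5.0 kcal/mol: a change of 0.2 kcal/mol.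

For this class the count runs over 570 pairs, which draw on 412 reactions: the median shift of a reaction energy is 3.1 kcal/mol in size, the median change of a difference 0.1 kcal/mol; eight in ten differences change by 0.4 kcal/mol or less; 315 pairs can be ranked at M06-2X/def2-TZVP, and at ωB97M-V/def2-TZVP the ranking is unchanged in 292, reversed in none and lost, as too close, in 23; this pair is part of that count.

For a pair of the class that was not counted, the difference at M06-2X/def2-TZVP is kept as the estimate at ωB97M-V/def2-TZVP, with 0.4 kcal/mol either way covering eight cases out of ten; in 292 of the 315 ranked pairs the lower member stays the same; for a single reaction energy the median shift is 3.1 kcal/mol, two times the difference's 0.1 kcal/mol or more; whether either level is right in itself, these counts do not say.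

For this pair the rule is off by 0.2 kcal/mol, a miss within the 0.4 kcal/mol that covers eight pairs in ten; and the fluoro member keeps the lower reaction energy from M06-2X/def2-TZVP to ωB97M-V/def2-TZVP.

How often such an estimate holds was counted on some computed cases of the class; for further cases it may hold less often.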